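On the page stands one reaction: `FC(F)(O[c:2]1ccc(S(=O)(N2CCC(N3CCC(CC3)C)CC2)=O)[cH:9][cH:8]1)F.[C:4](F)(F)F>>F[C:4]([C@@H:8]1[C:2](OC(F)(F)F)C=CC(S(=O)(N2CCC(CC2)N2CCC(CC2)C)=O)=[CH:9]1)(F)F`. The forecaster's first thought was that the radical carbon C4 would attack the ring carbon C8. It reasoned that the cost would come from disturbing the ring and that a strong carbon-carbon bond would offset that cost. The forecaster pictured the trifluoromethyl radical as reactive and electrophilic. It concluded that the addition should go easily. The transition state was expected to be early, with the new bond long and the ring only slightly distorted. The forecaster argued that the sulfonyl group would pull strongly on the ring electrons. The trifluoromethoxy group was thought to withdraw through its bonds and to donate only weakly through oxygen. An electrophilic radical should then find this ring less attractive than benzene. That should raise the barrier somewhat. Attack at C8 should place unpaired spin on C2 and C9. The oxygen on C2 could offer some stabilisation there. The sulfonyl group was thought to act mostly through its inductive pull. The forecaster assumed that weak attraction between the radical and the large polar substrate would offset part of the cost. The barrier should lie slightly above that of an unactivated ring. From these points the forecaster inferred one value for the barrier and one length for the forming bond.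

What happens here is an attack of a small carbon radical on a ring carbon of a six-membered aromatic ring. A neural network potential named OrbMol v2 gave both energies and geometries. Numbers mean gas-phase electronic energy, counted from the isolated molecules.

In the drawn reactant, C8 carries a hydrogen and is bonded to C2 and C9 within the six-membered ring, and C2 carries the trifluoromethoxy group. In the drawn product, C8 bears the trifluoromethyl group, C2 is the radical centre, and C8-C2 and C9-C8 each drop to a single bond. The reactant ring has C8-C2 measuring 1.38 Å at the path's reactant end and C9-C8 at 1.39 Å in the path's first minimum. The other side of the step has C8-C2 measuring 1.50 Å at the product end of the path and C9-C8 at 1.50 Å at the product end of the path, beside C8-C4 of length 1.54 Å at the path's product end. The computation gives a reaction energy that comes to -21.2 kcal/mol between the isolated, relaxed molecules of the two sides.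

Between these two pictures stand C8-C2 at 1.41 Å at the transition state and C9-C8 at 1.42 Å in the transition state. The bond being made shows a C8-C4 distance of 2.17 Å at the saddle point. The guess of 2.32 Å for C8-C4 ended up 0.15 Å too long. The step carries a barrier of 4.8 kcal/mol, and the blind guess of 5.0 kcal/mol for the barrier ended up 0.2 kcal/mol too high. The barrier rests on a single initial conformer. The potential mimics ωB97M-V in def2-TZVPD. A shift fitted to DFT on like steps raised the energy of the separated reactants by four tenths of a kcal/mol.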